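What happens in `C(CC[N:2](CCC[CH2:7][Br:9])CC(O)=O)c1ccc2oc(nc2c1)-c1ccc(c(c1)C(F)(F)F)-c1ccccc1>>C1[N+:2](CC(O)=O)(CCCc2cc3nc(-c4cc(c(-c5ccccc5)cc4)C(F)(F)F)oc3cc2)[CH2:7]CC1.[Br-:9]`, how high is its barrier, and how long are the two changing bonds at the transition state?

Let us take it slowly. The forecaster could see the structures and the bonds that change, and it could see no number from the calculation. In the reactant, the tertiary nitrogen N2 carries a chain of four carbons, and the terminal carbon of that chain, C7, bears Br9. N2 also bears a methylene next to a carboxylic acid group and a three-carbon arm leading to the aromatic rings. N2-C7 forms and C7-Br9 breaks. The drawing shows a displacement of bromide by an amine of the same chain, which closes a ring. The product holds a five-membered ring with a positively charged nitrogen, beside a bromide ion.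

The forecaster reasoned that a neutral molecule would become an ion pair. It thought that this separation of charge would be the main cost. It expected the tether to help, since two separate partners would have no need to meet. The forecaster judged that the alkyl groups on N2 would help it carry positive charge. It thought that the methylene beside the acid group would slightly reduce the nucleophilicity of N2. The forecaster assumed that the acid proton could reach the departing bromide and stabilise it. The forecaster concluded that these effects would give a single figure for the barrier. It expected a stretched C7-Br9 at the transition state, since bromide would leave only with much charge developed. The forecaster thought that N2-C7 would be longer there than in the product, with the ring constraints keeping it from shortening further.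

Now for the numbers. Both geometries and energies were produced by a neural network potential, OrbMol v2. The measure is gas-phase electronic energy, from the minimum on the reactant side, unless noted. For this step the computation yields a 26.8 kcal/mol barrier. The blind guess of 24.0 kcal/mol for the barrier lay 2.8 kcal/mol too low. The energy balance of the step is a 2.9 kcal/mol reaction energy from one end of the path to the other, the products lying together as an ion pair. The path was followed from a single initial conformer.

How far has each changing bond come? The Wiberg bond orders were taken from GFN2-xTB. The breaking bond is C7-Br9. The optimised structures give C7-Br9 at 1.96 Å at the reactant end. Against that stand a bond order of 0.50 for C7-Br9 at the transition state and C7-Br9 measuring 2.58 Å in the transition state. The guess of 2.55 Å for C7-Br9 turned out 0.03 Å too short.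

The forming bond is N2-C7. The optimised structures give N2-C7 of length 1.54 Å at the path's product end. Against that stand a bond order of 0.36 for N2-C7 at the saddle and N2-C7 measuring 2.00 Å at the saddle point. The guess of 2.05 Å for N2-C7 ended up 0.05 Å too long. The potential was trained to match ωB97M-V in def2-TZVPD. The uphill reaction energy belongs to the gas phase. A polar solvent stabilises the ammonium and bromide ions, and there such a ring closure runs downhill.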